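What stands on the reacting atoms can be read from the drawing: `COc1cccc(-[n:8]2[n:2][c:3](C)[o:5][c:7]2=O)c1>>COc1cccc([N-:8][N+:2]#[C:3]C)c1.O=[C:7]=[O:5]`.

The step drawn here, read from left to right, is a loss of carbon dioxide from a 1,3,4-oxadiazol-2(3H)-one to a nitrile imine.

What does the reactant carry? It has a five-membered ring of N8, N2, C3, O5 and C7. An aryl group stands on N8, and this aryl group is a benzene ring with a methoxy group meta to N8. A methyl group stands on C3. C7 is a carbonyl carbon between N8 and O5, with its exocyclic oxygen as the third neighbour. N2 has no substituent outside the ring, and it is joined to C3 by a double bond.

Which bonds break, and which form? C3-O5 and N8-C7 break, and the drawing has no new bond between separate atoms. These two breaks cut the ring on either side of the unit made of C7 and O5.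

What does each product look like? C7, O5 and the carbonyl oxygen make up carbon dioxide, where C7-O5 rises to a double bond. The other product is an open chain of N8, N2 and C3. With O5 gone, C3 has N2 and the methyl carbon as its neighbours, and C3-N2 is drawn as a triple bond. With C7 gone, N8 has N2 and an aryl carbon as its neighbours.

Where do the formal charges stand? The reactant as drawn has none. In the open chain, N8 bears a negative formal charge and N2 a positive one.

The geometries are those optimised in the gas phase, and a solvent model enters by single-point energies on them; a barrier is counted from the reactant at its lowest located minimum; barriers are told in electronic energy, at B3LYP-D3(BJ)/def2-SVP.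

For this step the calculation gives a barrier of 49.6 kcal/mol in a conductor-like polarizable continuum model of acetonitrile and of 49.8 kcal/mol in the SMD (solvation model based on density) continuum model of acetonitrile, a shift of +0.2 kcal/mol with the change of model.

Among the steps counted for the class, 111 in all, the shift of the barrier has +0.5 kcal/mol as its median and +0.2 kcal/mol to +0.8 kcal/mol as the span of eight in ten; this step is one of the counted; it lies at the lower edge of that span.

If a further step of this class is in question, add 0.5 kcal/mol to the value in the conductor-like model of acetonitrile, and the result estimates that step's barrier in the SMD model of acetonitrile, the margin being 0.3 kcal/mol, the farthest that the span runs from its median; such a margin leaves each model's own error aside; with 0.3 kcal/mol of margin on 0.5 kcal/mol, eight cases of ten share the sign of the shift, while its size runs from +0.2 kcal/mol to +0.8 kcal/mol.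

For the step at hand, 49.6 kcal/mol plus 0.5 kcal/mol gives 50.1 kcal/mol, while the SMD model of acetonitrile gives 49.8 kcal/mol, and that leaves 0.3 kcal/mol, inside the margin; with nothing added the gap would be 0.2 kcal/mol: on this step the rule does worse than leaving the barrier as it is.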